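The ethyl member: `CC[C:6]#[N+:8][O-:9].C[C:4]#[C:1]Br>>CC[c:6]1[n:8][o:9][c:1](Br)[c:4]1C`. The 2-chlorophenyl member: `Clc1ccccc1[C:6]#[N+:8][O-:9].C[C:4]#[C:1]Br>>C[c:4]1[c:6](-c2ccccc2Cl)[n:8][o:9][c:1]1Br`. Each of the two reactions drawn here, read from left to right, is a 1,3-dipolar cycloaddition of a nitrile oxide to an alkyne.

Same in both: the alkyne. C4 and C1 share the triple bond, C4 carries a methyl group and C1 carries bromine. Also the same is the reacting end of the nitrile oxide: C6 is triple-bonded to N8, N8 has a formal plus charge, and O9, bonded to N8, has a formal minus charge. In both reactions two bonds form, C6-C4 and O9-C1, and no bond breaks as drawn. C6-N8 and C4-C1 are triple bonds in the starting molecules and ring bonds in the products. C6, N8, O9, C1 and C4 make up a ring of five atoms, an isoxazole.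

The one changed group sits directly on C6, an atom that takes on a new bond. In the ethyl member, C6 carries an ethyl group, attached through its methylene carbon. In the 2-chlorophenyl member, C6 carries a benzene ring, attached through one ring carbon, with chlorine on the neighbouring ring carbon. Each product keeps its group on C6, the methyl group on C4 and bromine on C1, with C1 bonded to the ring oxygen O9.

Both media use one set of geometries, optimised in the gas phase; a gap is called only where it is larger than 1.0 kcal/mol; either member's barrier starts from the separated molecules; electronic energy and the level B3LYP-D3(BJ)/def2-SVP apply to every barrier here. The ethyl member comes to a barrier of 14.3 kcal/mol in the gas phase, the 2-chlorophenyl member to one of 13.4 kcal/mol; at 0.9 kcal/mol apart the two are too close to call. In a conductor-like polarizable continuum model of acetonitrile the calculation gives 15.3 kcal/mol for the ethyl member and 14.2 kcal/mol for the 2-chlorophenyl member; the gap is 1.1 kcal/mol, and the lower barrier is the 2-chlorophenyl member's. Set against the gas phase, the conductor-like model of acetonitrile moves the ethyl member's barrier by +1.0 kcal/mol and the 2-chlorophenyl member's by +0.8 kcal/mol; the gap, the 2-chlorophenyl member's barrier less the ethyl member's, goes from -0.9 kcal/mol to -1.1 kcal/mol: a move of 0.2 kcal/mol. Taking the counted pairs of the class together, 244 pairs of 171 reactions, the sizes of the moves have these medians: 2.0 kcal/mol for a barrier, 0.4 kcal/mol for a gap; for eight of ten gaps the move is 0.9 kcal/mol or less; of the 130 pairs whose gap is called in the gas phase, the order in the conductor-like model of acetonitrile is the same in 107, the reverse in none and too close to call in 23; the class's count takes in this pair too. Turning to a further pair of the class, what the gap is in the gas phase serves as the estimate in the conductor-like model of acetonitrile, and eight of ten stay within 0.9 kcal/mol of that; the barriers themselves move at least twice as far: 2.0 kcal/mol in the median against 0.4 kcal/mol; what is counted is what the change of medium does to a pair's gap, not the error of the continuum model. Here the gap moves by 0.2 kcal/mol, which is within the allowance of 0.9 kcal/mol; in the gas phase the two are too close to call; in the conductor-like model of acetonitrile the 2-chlorophenyl member has the lower barrier.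

How often such an estimate holds was counted on some computed cases of the class; for further cases it may hold less often.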